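What can be read off the drawings before any number is asked for? The first molecule, `C[Si](C)(C)[CH:7]=[N+:8]=[N-:3]`, has a trimethylsilyl group and one hydrogen on C7; C7 is joined to N8, which carries the formal positive charge, and N8 to the terminal N3, which carries the formal negative charge. The second molecule, `C[C:4]#[C:9]Br`, is an alkyne with two unlike ends: a methyl group sits on C4 and a bromine atom on C9. The ends of the three-atom chain are C7 and N3, and each of them has to find one alkyne carbon.

Which pairings are open? In the bromo-bearing carbon at nitrogen path, C7-C4 forms and N3-C9 forms, giving `C[C:4]1=[C:9](Br)[N:3]=[N:8][C@@H:7]1[Si](C)(C)C`. In the bromo-bearing carbon at carbon path, C7-C9 forms and N3-C4 forms, giving `C[C:4]1=[C:9](Br)[C@@H:7]([Si](C)(C)C)[N:8]=[N:3]1`. Both products hold a ring of five atoms, and both keep the silyl group on C7. What differs is the neighbour of C7 in the ring: the methyl-bearing carbon in one product, the bromo-bearing carbon in the other.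

What would one say from the structures alone? The forecaster reasoned that C7 is the nucleophilic end of the diazo compound and N3 its electrophilic end. It reasoned that the methyl group would make C4 a poor site for a nucleophile. The bromine was expected to pull electron density away from C9 and to place the largest lobe of the alkyne's empty orbital there. The forecaster argued that joining C7 to C9 would pair the ends well, and it thought that the size of the groups next to the silyl group would not oppose this. The forecaster expected that the bromo-bearing carbon at carbon path would have the lower barrier, and it judged that the bias of one halogen should give only a limited gap.

Before any energy can be named, its convention has to be known: barriers are counted from the separated molecules; unless something else is named they are given in electronic energy, in the gas phase, at ωB97M-V/def2-TZVP//B3LYP-D3(BJ)/def2-SVP. On the ordering of the two barriers, the blind forecast that the bromo-bearing carbon at carbon path would have the lower barrier holds: the barrier in electronic energy above the separated molecules at ωB97M-V/def2-TZVP//B3LYP-D3(BJ)/def2-SVP in the gas phase on the bromo-bearing carbon at nitrogen path, 19.8 kcal/mol, is higher than that on the bromo-bearing carbon at carbon path, 17.7 kcal/mol. The blind forecast of 2.5 kcal/mol for the gap by which the bromo-bearing carbon at carbon path would lie below the other, both barriers taken in electronic energy above the separated molecules at ωB97M-V/def2-TZVP//B3LYP-D3(BJ)/def2-SVP in the gas phase, came out 0.4 kcal/mol too large, which counts as a hit.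

How far apart are the reacting atoms at each saddle point? In both paths the reacting atoms form a ring of five atoms there. The optimised structure of one path has lengths of 2.31 Å for C7-C4 and 2.27 Å for N3-C9 at the transition state of the bromo-bearing carbon at nitrogen path. The other one shows lengths of 2.25 Å for C7-C9 and 2.36 Å for N3-C4 at the transition state of the bromo-bearing carbon at carbon path.

A distance alone does not tell how far a bond has changed, and a second measure is needed: by bond order is meant the Wiberg bond order in the IAO basis, at B3LYP-D3(BJ)/def2-SVP. By that measure, C7-C4 has made 27% of its change in bond order at the transition state of the bromo-bearing carbon at nitrogen path, and N3-C9 has made 22% of its change in bond order. For the rival pairing, C7-C9 has made 29% of its change in bond order at the transition state of the bromo-bearing carbon at carbon path, and N3-C4 has made 20% of its change in bond order. As for the place of the saddle points along the way, the transition state is early in both paths.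

What lies at the end of each path? The calculation finds a reaction energy of -61.0 kcal/mol in electronic energy between the separate, relaxed molecules of the two sides at ωB97M-V/def2-TZVP//B3LYP-D3(BJ)/def2-SVP in the gas phase on the bromo-bearing carbon at nitrogen path. For the other product it comes to a reaction energy of -62.0 kcal/mol in electronic energy between the separate, relaxed molecules of the two sides at ωB97M-V/def2-TZVP//B3LYP-D3(BJ)/def2-SVP in the gas phase on the bromo-bearing carbon at carbon path.

Does the ordering depend on the level at which the energies are taken? At the level of the geometries themselves, the barrier in electronic energy above the separated molecules at B3LYP-D3(BJ)/def2-SVP in the gas phase on the bromo-bearing carbon at carbon path, 12.7 kcal/mol, is lower than that on the bromo-bearing carbon at nitrogen path, 15.7 kcal/mol.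

What remains is the gap between the barriers from the common zero, and what it says for the fork. In the computed energies, the barrier in electronic energy above the separated molecules at ωB97M-V/def2-TZVP//B3LYP-D3(BJ)/def2-SVP in the gas phase of the bromo-bearing carbon at nitrogen path lies 2.1 kcal/mol above that of the bromo-bearing carbon at carbon path. With both barriers in hand, the bromo-bearing carbon at carbon path is favoured over the bromo-bearing carbon at nitrogen path, of the paths computed.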